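Which bonds change in the step `CC(C)[C:9](=[O:3])[N:5](C)[SiH:6](C)C>>CC(C)/[C:9]([O:3][SiH:6](C)C)=[N:5]\C`, and what barrier does the calculation give for it?

Si6-O3 must form and Si6-N5 must break. As drawn, from left to right, this step is a 1,3-shift of a silyl group from nitrogen to oxygen. The reactant is an amide that carries a silyl group on its nitrogen. C9 is the carbonyl carbon: it bears an isopropyl group, a double bond to O3 and a single bond to N5. O3 has no other partner. N5 bears three groups: C9, a methyl group and Si6. Si6 bears N5, two methyl groups and one hydrogen. Both molecules are neutral and open-chain, with no ring and no formal charge on any atom. N5 and O3 are both bonded to C9. The atom that Si6 leaves and the atom that it joins are therefore neighbours on one carbon. Two further bonds change as drawn: N5-C9 rises to a double bond and C9-O3 drops to a single bond. The isopropyl group, the methyl group on N5, and the two methyl groups and the hydrogen on Si6 keep their bonds throughout. The product is a silyl imidate, an isomer of the reactant: O3 now links C9 and Si6, N5 bears C9 and its methyl group, and C9 holds its isopropyl group and the new double bond to N5.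

Gas phase, electronic energies, barriers from the reactant at its lowest located minimum; the geometries come from B3LYP-D3(BJ)/def2-SVP. This step's barrier reads 14.6 kcal/mol at M06-2X/def2-TZVP and 13.0 kcal/mol at ωB97M-V/def2-TZVP, a move by -1.6 kcal/mol. Over 77 steps of the class, computed alike, that change has a median of -1.3 kcal/mol; its middle eight tenths run from -1.7 kcal/mol to -0.8 kcal/mol: this step lies inside that span. What to allow for on a next step of this class computed alike: 0.5 kcal/mol around the barrier at M06-2X/def2-TZVP with the class's median added, as in eight of ten or more of these steps. This step's own sum, 13.3 kcal/mol, misses its barrier at ωB97M-V/def2-TZVP by 0.3 kcal/mol: within the allowance.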